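The azide `COC(=O)[N:7]=[N+:3]=[N-:1]` is a chain of three nitrogens, N7, N3 and N1. N7 stands at one end of the chain and carries the ester group, a carbonyl carbon with a methoxy group on it. N3 sits in the middle with a formal positive charge, and N1 stands at the open end with a formal negative charge and carries no substituent. The alkene `C/[CH:4]=[CH:8]/C` has two carbons, C4 and C8, joined by a double bond, and each of them carries one methyl group and one hydrogen. With labels on the reacting atoms, the reaction is `COC(=O)[N:7]=[N+:3]=[N-:1].C/[CH:4]=[CH:8]/C>>COC(=O)[N:7]1[N:3]=[N:1][C@H:8](C)[C@H:4]1C`. As drawn, from left to right, this step is a 1,3-dipolar cycloaddition of an azide to an alkene.

Two bonds form: N7-C4 joins the nitrogen that bears the ester group to one alkene carbon, and N1-C8 joins the open end of the chain to the other. N7-N3 drops to a single bond, and C4-C8 drops to a single bond. Every atom of both reactants stays in the product `COC(=O)[N:7]1[N:3]=[N:1][C@H:8](C)[C@H:4]1C`, which holds a five-membered ring of three nitrogens and two carbons. In that ring N7 carries the ester group and is bonded to N3 and C4, N1 is bonded to N3 and C8, and C4 and C8 each keep their methyl group and hydrogen. The formal charges of the chain are gone from the drawing of the product.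

For the energies along the path, the level is B3LYP-D3(BJ)/def2-SVP in the gas phase, the energies are given in electronic energy and a barrier is counted from the complex of the two partners, unless something else is named. For the changes in the bonds, by bond order is meant the Wiberg bond order in the IAO basis. The pairs to watch on the climb are N7 with C4 and N1 with C8: at 27% of the stretch of the path in which the bonds change, the electronic energy at B3LYP-D3(BJ)/def2-SVP in the gas phase is 18.1 kcal/mol above the complex of the two partners, with N7-C4 at 2.34 Å (bond order 0.15), N1-C8 at 2.34 Å (0.20). Where on the path does the transition state lie? 41% of the stretch of the path in which the bonds change lies before the transition state. How high does it stand? The calculation finds a 19.5 kcal/mol barrier at B3LYP-D3(BJ)/def2-SVP in the gas phase, in electronic energy, above the complex of the two partners. The same transition state carries a 24.1 kcal/mol barrier at ωB97M-V/def2-TZVP//B3LYP-D3(BJ)/def2-SVP in the gas phase, in electronic energy, above the complex of the two partners. How far have the forming bonds changed at the transition state? The two forming bonds have made 32% of their change in bond order at the transition state, on average: by that measure (under 40% early, over 60% late) it is early; where it lies on the way, in per cent of the stretch, is another measure. The path has a single stage. Attention then returns to N7-C4 and N1-C8: at 98% of the stretch of the path in which the bonds change, the electronic energy at B3LYP-D3(BJ)/def2-SVP in the gas phase is 12.8 kcal/mol below the complex of the two partners, with N7-C4 at 1.64 Å (bond order 0.86), N1-C8 at 1.53 Å (0.94). At 98% of that stretch the path is not yet at its end: the energy there lies 12.2 kcal/mol above the minimum at the product end of the path. The step has a -25.0 kcal/mol reaction energy at B3LYP-D3(BJ)/def2-SVP in the gas phase, in electronic energy, between the minima at the two ends of the path.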